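Bonds to make in `[N-:3]=[N+:8]=[O:9].C[Si](C)(C)CC[C:4]#[CH:7]>>C[Si](C)(C)CC[c:4]1[o:9][n:8][n:3][cH:7]1`: O9-C4 and N3-C7. As drawn, from left to right, this step is a 1,3-dipolar cycloaddition of nitrous oxide to an alkyne. Nitrous oxide, `[N-:3]=[N+:8]=[O:9]`, is a three-atom chain: N3 at one end with the formal negative charge, N8 in the middle with the formal positive charge, O9 at the other end, joined by two drawn double bonds. The alkyne, `[CH:7]#[C:4]CC[Si](C)(C)C`, is terminal: C7 is the end carbon and carries one hydrogen, while C4 is the inner carbon and carries a chain of two methylene groups that ends in a trimethylsilyl group. Of the old bonds, O9-N8 drops to a single bond, and C4-C7 goes from the triple bond of the alkyne to a ring bond. What is new in `C[Si](C)(C)CC[c:4]1[cH:7][n:3][n:8][o:9]1` is a five-membered ring of O9, N8, N3, C7 and C4, in which C4 bears O9 and the silyl-ended chain and C7 bears N3 and its hydrogen. Geometries from B3LYP-D3(BJ)/def2-SVP; on them electronic energies in the gas phase, barriers from the separated molecules. This step's barrier reads 22.0 kcal/mol at B3LYP-D3(BJ)/def2-SVP and 27.5 kcal/mol at ωB97M-V/def2-TZVP, a move by +5.5 kcal/mol. In its class 119 steps are computed alike, median move +5.5 kcal/mol; eight of ten moves range from +5.1 kcal/mol to +5.8 kcal/mol: this step lies inside that span. Take the barrier at B3LYP-D3(BJ)/def2-SVP of a next step computed alike and add the median of its class; the barrier at ωB97M-V/def2-TZVP should lie within 0.4 kcal/mol of that: the sum lay that near in eight of ten or more of the steps counted. This step itself: 22.0 kcal/mol at B3LYP-D3(BJ)/def2-SVP against 27.5 kcal/mol at ωB97M-V/def2-TZVP, 5.5 kcal/mol apart; with the median added 27.5 kcal/mol, 0.0 kcal/mol apart: within the allowance. The 119 steps counted include this step.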